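The reaction as drawn is `CCC[C:2]#[N+:5][N-:1]/[C:9](OC)=[N:7]/C>>CCC[c:2]1[n:5][n:1][c:9](OC)[n:7]1C`. The step drawn here, read from left to right, is a ring closure of an N-imidoyl nitrile imine to a 4H-1,2,4-triazole. One bond has to be made, C2-N7, and no bond has to be broken outright; the other changes are changes of bond order. In the reactant, five atoms form an open chain: C2, N5, N1, C9 and N7, in that order. C2, at one end, carries a propyl group and is triply bonded to N5, which bears a formal positive charge. N1 bears the formal negative charge and is singly bonded to both N5 and C9. C9 carries a methoxy group and is doubly bonded to N7, which stands at the other end of the chain and carries a methyl group. The new bond C2-N7 joins these two ends and closes a five-membered ring, which carries no formal charges. With the ring of the product written in localised bonds, C2-N5 drops to a double bond, N1-C9 rises to a double bond, and C9-N7 drops to a single bond. Each barrier stands above the reactant at its lowest located minimum; every barrier here is an electronic energy at B3LYP-D3(BJ)/def2-SVP; nothing was optimised in a solvent model: the gas-phase geometries are kept, and the energy in such a model is computed on them as they are. From the gas phase to a conductor-like polarizable continuum model of toluene this step's barrier goes from 6.9 kcal/mol to 7.1 kcal/mol, and the shift is +0.2 kcal/mol. Among the steps counted for the class, 44 in all, the median of the shifts is +0.5 kcal/mol, and +0.2 kcal/mol to +0.8 kcal/mol is the span of eight in ten; this step belongs to those counted and lies at the lower edge of that span. When a further step of the class is taken up, to get the barrier in the conductor-like model of toluene, add 0.5 kcal/mol to the one in the gas phase; the margin that goes with the estimate is 0.3 kcal/mol (so far does the span reach from its median); the margin tells how well the one medium's barrier can stand in for the other's, nothing on the continuum model's accuracy; the margin of this class is larger than half of its median shift (0.3 kcal/mol against 0.5 kcal/mol): in eight of ten counted steps the barrier shifts the same way, by +0.2 kcal/mol at one end and +0.8 kcal/mol at the other. This step's barrier by the rule is 6.9 kcal/mol plus 0.5 kcal/mol, which is 7.4 kcal/mol, while the conductor-like model of toluene gives 7.1 kcal/mol, so that 0.3 kcal/mol lies between the two, inside the margin; had nothing been added, only 0.2 kcal/mol would lie between the two: this step is served better without the rule.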